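Two methyl groups on one end and a methyl ester on the other mark the reacting atoms in `C[O:8][C:5](=O)C[N:3]=[C:9](C)C>>C[O:8][C:9](C)(C)[N:3]1C[C:5]1=O`. In this step a carbon-nitrogen bond forms, a carbon-oxygen bond forms, a carbon-oxygen bond breaks and a carbon-nitrogen double bond becomes a single bond; the steps of its class, steps that start from one molecule, taken from a public data set and computed anew, all share this pattern of bonds between the same elements. In the steps of one class the same bonds change and the same ones share an atom; the members have at most 9 non-hydrogen atoms.

The reactant is a glycine methyl ester whose nitrogen, N3, carries a double bond to C9, the imine carbon. C9 bears the two methyl groups and no hydrogen. C5 is the ester carbonyl carbon: it holds the carbonyl oxygen and the methoxy oxygen O8, and O8 carries the methyl group of the ester. A single methylene carbon links C5 to N3, and neither molecule as drawn has a formal charge. The methoxy group leaves C5 as C5-O8 breaks, and it moves to the imine carbon as C9-O8 forms. C5-N3 forms in the same step, joining the carbonyl carbon to the nitrogen, and C9-N3 drops to a single bond. At the saddle point the reacting atoms C5, N3, C9 and O8 form a ring of four atoms. The product holds a new three-membered ring of N3, the methylene carbon and C5, a lactam with its carbonyl at C5. C9 now bears O8 with its methyl group and sits as a saturated carbon on the ring nitrogen.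

Geometries from B3LYP-D3(BJ)/def2-SVP; on them electronic energies in the gas phase, barriers from the minimum at the reactant end of the path. -0.9 kcal/mol: by so much this step's barrier moves from B3LYP-D3(BJ)/def2-SVP, 70.7 kcal/mol, to ωB97M-V/def2-TZVP, 69.8 kcal/mol. In its class, 74 steps computed alike, the same change comes to +0.9 kcal/mol in the median and to between -3.3 kcal/mol and +3.1 kcal/mol in eight of ten: this step lies inside that span. The class moves by +0.9 kcal/mol in the median, by less than its allowance; on a single step the median may help or not; for a next step computed alike expect the barrier at ωB97M-V/def2-TZVP within 4.2 kcal/mol of its barrier at B3LYP-D3(BJ)/def2-SVP plus the class's median: in the class itself that held for eight of ten or more of the steps. With nothing added this step's barriers at B3LYP-D3(BJ)/def2-SVP and at ωB97M-V/def2-TZVP lie 0.9 kcal/mol apart; once the median is added the distance is 1.8 kcal/mol (the sum: 71.6 kcal/mol): within the allowance; here the barrier at B3LYP-D3(BJ)/def2-SVP taken as it is lies nearer than the sum. This step belongs to the 74 steps counted.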